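The reaction as drawn is `CC/[N:6]=[C:9](\C)[N:1](C)[C:3](=O)CC(=O)OC>>CC[N:6](/[C:9](C)=[N:1]/C)[C:3](=O)CC(=O)OC`. As drawn, from left to right, this step is a 1,3-shift of an acyl group between the two nitrogens of an amidine.

In the reactant, N1 carries three substituents: a methyl group, the amidine carbon C9 and the carbonyl carbon C3. N6 carries an ethyl group and is joined to C9 by the drawn double bond; it bears no acyl group. C9 stands between the two nitrogens, is joined to N1 by a single bond and bears a methyl group of its own. C3 is the carbonyl carbon of the acyl group: beside its oxygen and N1 it bears a methylene carbon, and that methylene carbon is attached in turn to a methyl ester group. The ester carbonyl thus stands one carbon away from C3, and none of the ester's bonds is among those that change. Neither structure contains a ring, and reactant and product are isomers.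

Four bonds between the labelled atoms change. C3-N1 breaks and C3-N6 forms; N1-C9 rises to a double bond and C9-N6 drops to a single bond. The methylene carbon and the carbonyl oxygen stay on C3, so the acyl group passes whole from one nitrogen to the other. In the product, `CC[N:6]([C:3](=O)CC(=O)OC)/[C:9](C)=[N:1]/C`, N6 bears the acyl group beside its ethyl group, and N1 is left with its methyl group and the new double bond to C9.

The geometries come from B3LYP-D3(BJ)/def2-SVP; the barriers, electronic energies in the gas phase, count from the reactant at its lowest located minimum. At B3LYP-D3(BJ)/def2-SVP this step's barrier is 26.9 kcal/mol, at B3LYP-D3(BJ)/def2-TZVP 27.9 kcal/mol: a move by +1.0 kcal/mol. Of its class 49 steps are computed alike: for them that move has a median of +0.2 kcal/mol, and eight of ten lie between -0.4 kcal/mol and +1.0 kcal/mol: this step lies at the upper edge of that span. The class's median move, +0.2 kcal/mol, is small: what counts on a next step of this class computed alike is the allowance: the barrier at B3LYP-D3(BJ)/def2-SVP with the median added came within 0.8 kcal/mol of the barrier at B3LYP-D3(BJ)/def2-TZVP in eight of ten or more of these steps. For this step too the sum came within the allowance: 27.1 kcal/mol, 0.8 kcal/mol from its barrier at B3LYP-D3(BJ)/def2-TZVP; without the median added the miss is 1.0 kcal/mol; this step is itself among the 49 steps counted.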